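I start from the drawing: `[CH:2]#[N+:4][CH2-:9].COC(=O)[CH:6]=[CH2:7]>>COC(=O)[C@@H:6]1[CH:2]=[N:4][CH2:9][CH2:7]1`. C6 carries the ester group. C7 is the bare methylene end of that double bond. In the other partner, N4 stands in the middle with a formal positive charge. C2 is its methine end. C9 is its methylene end, with the formal negative charge. Two bonds form: C2-C6 and C9-C7. C6-C7 drops to a single bond, and C2-N4 drops from a triple to a double bond. The product holds a five-membered ring of C6, C2, N4, C9 and C7, and the ester group stays on C6.

As drawn, from left to right, this step is a 1,3-dipolar cycloaddition of a nitrile ylide to an alkene.

I follow the s-cis transition state: the carbonyl oxygen on C6 lies on the same side of its bond to C6 as the double bond C6-C7.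

What should the structures promise? The forecaster reasoned that the dipole is very reactive and that its energy gap to the alkene is small, so the barrier should be low. The forecaster reasoned that two pi bonds give way to two strong sigma bonds and that the charge-separated dipole is spent, so the step should be strongly downhill.

Now I need a convention: what follows is electronic energy at ωB97M-V/def2-TZVP on geometries from B3LYP-D3(BJ)/def2-SVP in the gas phase, with each barrier counted from the separated molecules, wherever nothing else is named. The calculation arrives at a barrier that comes to 1.8 kcal/mol above the separated molecules, in electronic energy at ωB97M-V/def2-TZVP//B3LYP-D3(BJ)/def2-SVP in the gas phase. On the height of the saddle point, the blind forecast of 5.0 kcal/mol for the barrier in electronic energy above the separated molecules at ωB97M-V/def2-TZVP//B3LYP-D3(BJ)/def2-SVP in the gas phase was 3.2 kcal/mol too high.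

For the same saddle point I also write down a barrier that comes to 6.4 kcal/mol above the complex of the two partners, in electronic energy at ωB97M-V/def2-TZVP//B3LYP-D3(BJ)/def2-SVP in the gas phase.

Now I change the kind of energy, one term at a time. Zero-point energy comes in, and I have a barrier that comes to 3.4 kcal/mol above the separated molecules, in electronic energy with zero-point energy at ωB97M-V/def2-TZVP//B3LYP-D3(BJ)/def2-SVP in the gas phase. Enthalpy is the next stop, with a barrier that comes to 2.7 kcal/mol above the separated molecules, in enthalpy at ωB97M-V/def2-TZVP//B3LYP-D3(BJ)/def2-SVP in the gas phase. Then free energy. The barrier, counted from the separated molecules, rises by 13.2 kcal/mol when free energy (harmonic, 1 atm) takes the place of electronic energy at B3LYP-D3(BJ)/def2-SVP in the gas phase. I keep that and treat the low modes, which yields a barrier that comes to 15.5 kcal/mol above the separated molecules, in free energy (low modes after Grimme, 1 atm) at ωB97M-V/def2-TZVP//B3LYP-D3(BJ)/def2-SVP in the gas phase.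

One choice remains. A standard state says at what reference concentration every species is counted, and for dissolved molecules that is a fixed molarity instead of a fixed gas pressure. On that footing the harmonic treatment stands at a barrier that comes to 13.1 kcal/mol above the separated molecules, in free energy (harmonic, 1 M) at ωB97M-V/def2-TZVP//B3LYP-D3(BJ)/def2-SVP in the gas phase. The low-mode treatment stands at a barrier that comes to 13.6 kcal/mol above the separated molecules, in free energy (low modes after Grimme, 1 M) at ωB97M-V/def2-TZVP//B3LYP-D3(BJ)/def2-SVP in the gas phase.

That settles the climb. Now I look at where the step leads.

The path ends with a -71.1 kcal/mol reaction energy between the minima at the two ends of the path, in electronic energy at ωB97M-V/def2-TZVP//B3LYP-D3(BJ)/def2-SVP in the gas phase. The geometry method gives a -63.5 kcal/mol reaction energy between the minima at the two ends of the path, in electronic energy at B3LYP-D3(BJ)/def2-SVP in the gas phase. The separated molecules give a -75.6 kcal/mol reaction energy between the separate, relaxed molecules of the two sides, in electronic energy at ωB97M-V/def2-TZVP//B3LYP-D3(BJ)/def2-SVP in the gas phase. The blind forecast of -66.0 kcal/mol for the reaction energy in electronic energy between the separate, relaxed molecules of the two sides at ωB97M-V/def2-TZVP//B3LYP-D3(BJ)/def2-SVP in the gas phase was 9.6 kcal/mol too high.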